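`Fc1cccc([C:1]([CH2:8][C:7](=[O:5])[O-:3])=[O:6])c1`

Good morning, everyone. Take the left-hand structure to begin with: an anion built on a chain of three carbons. At one end of the chain sits C7, the carboxylate carbon, which carries O5 as a carbonyl oxygen and O3 as the oxygen with the negative charge. In the middle sits C8, a methylene group with two hydrogens. At the other end sits C1, a ketone carbon, which carries O6 and a six-membered benzene ring. That ring has a fluorine in the meta position relative to C1. So you see C8 standing between two carbonyl groups, with C7 on one side and C1 on the other.

Here is the step as it is drawn: `Fc1cccc([C:1]([CH2:8][C:7](=[O:5])[O-:3])=[O:6])c1>>[O:5]=[C:7]=[O:3].Fc1cccc([C:1](=[CH2:8])[O-:6])c1`. The step drawn here, read from left to right, is a loss of carbon dioxide from a beta-keto carboxylate.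

Now read the right-hand side with me. C7 stands with O5 and O3 alone, each joined to it by a double bond. C1 and C8 are joined by a double bond, and the negative charge is drawn on O6. The fluorinated ring stays attached to C1 on both sides.

Write the drawn changes in your notes. One bond is drawn as breaking, C7-C8. O3-C7 rises to a double bond. C8-C1 rises to a double bond, and C1-O6 drops to a single bond.

Now for the calculation: here the level is B3LYP-D3(BJ)/ma-def2-SVP (with p functions on hydrogen) in a conductor-like polarizable continuum model of water, energies are told in electronic energy and a barrier is measured from the minimum at the reactant end of the path, save where something else is named; the geometries were optimised in that medium too. And for the bonds, charges are IAO charges and bond orders are Wiberg bond orders in the IAO basis.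

Put your finger on C7-C8, the bond joining the carboxylate carbon to the methylene carbon. 4% of the way along the stretch of the path in which the bonds change, the electronic energy at B3LYP-D3(BJ)/ma-def2-SVP (with p functions on hydrogen) in a conductor-like polarizable continuum model of water lies 2.9 kcal/mol above the minimum at the reactant end of the path; C7-C8 measures 1.66 Å (bond order 0.83).

Now move along the path to the saddle point. Where does the transition state lie? 78% of the stretch of the path in which the bonds change lies before the transition state. How far has the C7-C8 bond come by then? Early or late is judged here by the bond order: the breaking bond has come 84% of its way at the transition state (early under 40%, late over 60%), which makes it late; the place on the way, in per cent of the stretch, is a second measure.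

Stay with C7 and C8 at that same place on the path. 78% of the way along the stretch of the path in which the bonds change, the electronic energy at B3LYP-D3(BJ)/ma-def2-SVP (with p functions on hydrogen) in a conductor-like polarizable continuum model of water lies 23.4 kcal/mol above the minimum at the reactant end of the path; C7-C8 measures 2.51 Å (bond order 0.15). Across the whole path, the calculation finds a 21.6 kcal/mol reaction energy between the minima at the two ends of the path, in electronic energy at B3LYP-D3(BJ)/ma-def2-SVP (with p functions on hydrogen) in a conductor-like polarizable continuum model of water.

How high is the climb in this step? The calculation arrives at a barrier of 23.4 kcal/mol above the minimum at the reactant end of the path, in electronic energy at B3LYP-D3(BJ)/ma-def2-SVP (with p functions on hydrogen) in a conductor-like polarizable continuum model of water. Beside it stands a barrier of 23.0 kcal/mol above the minimum at the reactant end of the path, in electronic energy at ωB97M-V/def2-TZVP//B3LYP-D3(BJ)/ma-def2-SVP (with p functions on hydrogen) in a conductor-like polarizable continuum model of water.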